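`C/[N:6]=[C:7](C)/[C:2](C)=[CH:8]/O`

Which bonds have to be made and broken between N6, C7, C2 and C8 in `C/[N:6]=[C:7](C)/[C:2](C)=[CH:8]/O>>C[N:6]1[C:7](C)=[C:2](C)[C@H:8]1O`? What is called its class here: steps of two public data sets, computed anew, whose bonds form, break and change in order between the same elements and in the same pattern as this one's. You have one open chain on the left, so read it along its length. N6 carries a methyl group and a double bond to C7. C7 carries another methyl group and a single bond to C2. C2 carries a further methyl group and a double bond to C8. C8 carries one hydrogen and a hydroxyl group. What is this molecule, then? It is an imine at one side and an enol at the other, joined through C7-C2. Neither side of the reaction carries a formal charge as drawn.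

How many bonds form? One: C8-N6, a new bond between the nitrogen and the carbon that bears the hydroxyl group. How many break? None, as drawn: every pair of atoms joined on the left stays joined on the right. The other three changes are changes of order. C2-C8 drops to a single bond. C7-C2 rises to a double bond. C7-N6 drops to a single bond. And the hydrogens? Each one stays on the atom that carries it on the left, and the three methyl groups stay on N6, C7 and C2. At the saddle point, the reacting atoms form a ring of four atoms.

What is new in the product? It has a four-membered ring with one nitrogen, closed by C8-N6, and that ring holds a double bond between C7 and C2. C8 now bears the ring nitrogen, its hydrogen and its hydroxyl group, and the product is drawn with one configuration at this carbon.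

Gas phase, electronic energies, barriers from the minimum at the reactant end of the path; the geometries come from B3LYP-D3(BJ)/def2-SVP. 34.0 kcal/mol at B3LYP/def2-SVP, 34.4 kcal/mol at B3LYP-D3(BJ)/def2-SVP: this step's barrier moves by +0.4 kcal/mol between the two. Its class, 261 steps computed alike, has a median of -0.1 kcal/mol for that change, with eight of ten from -0.7 kcal/mol to +0.4 kcal/mol: this step lies at the upper edge of that span. A small median move, -0.1 kcal/mol: what counts on a next step of this class computed alike is the allowance, 0.6 kcal/mol around the barrier at B3LYP/def2-SVP with the median added: it held in eight of ten or more of these steps. On this step itself 34.0 kcal/mol with the median added gives 33.9 kcal/mol, 0.5 kcal/mol from the 34.4 kcal/mol at B3LYP-D3(BJ)/def2-SVP: within that allowance; taken as it is, the barrier at B3LYP/def2-SVP misses that at B3LYP-D3(BJ)/def2-SVP by 0.4 kcal/mol; this step is itself among the 261 steps counted.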